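`FC(F)(F)[CH:5]=[CH2:3].O=[N+]([O-])c1cccc([C:6](=[O:8])[O:9][OH:1])c1>>FC(F)(F)[C@H:5]1[CH2:3][O:1]1.O=[N+]([O-])c1cccc([C:6]([OH:8])=[O:9])c1`

`N#CC[CH:5]=[CH2:3].O=[N+]([O-])c1cccc([C:6](=[O:8])[O:9][OH:1])c1>>N#CC[C@H:5]1[CH2:3][O:1]1.O=[N+]([O-])c1cccc([C:6]([OH:8])=[O:9])c1`

The two reactions shown share their class: either one, taken from left to right as drawn, is an epoxidation of an alkene by a peracid (the Prilezhaev reaction).

Both reactions use one oxidant, a peracid on a benzene ring that also carries a nitro group meta to it, and both alkenes end alike, with a methylene carbon C3 double-bonded to C5. The left-hand side of the trifluoromethyl member and of the cyanomethyl member holds such an alkene and the peracid, whose chain runs from C6, double-bonded to O8, through O9 and O1 to H1. The right-hand side of each holds an epoxide, a three-membered ring of C3, C5 and O1, and a carboxylic acid on the nitro-bearing ring.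

The right-hand side has three bonds that the left-hand side lacks: C3-O1 and C5-O1, which close the epoxide, and H1-O8. Two bonds are gone: O1-O9 and O1-H1. C3-C5 drops to a single bond. At the acid carbon, C6-O8 drops to a single bond, and O9-C6 rises to a double bond.

One group is changed between the members, and it sits on C5, an atom whose bonds change. In the trifluoromethyl member, a carbon bearing three fluorines is bonded directly to C5, the alkene carbon on the left-hand side and the ring carbon on the right-hand side. In the cyanomethyl member, a methylene carbon takes that place on C5 on each side, and the cyano group stands on that methylene, one carbon away from C5.

The same structures, those optimised in the gas phase, are used in both media; a reaction energy is, for both members, the difference between the separate, relaxed molecules of the two sides, left-hand side subtracted from right-hand side; two reaction energies within 1.0 kcal/mol of each other are too close to call; otherwise the more negative one is named as the lower; the level B3LYP-D3(BJ)/def2-SVP and electronic energy are common to the four reaction energies.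

In the gas phase the trifluoromethyl member shows a reaction energy of -48.3 kcal/mol, the cyanomethyl member one of -49.3 kcal/mol; the two differ by 1.0 kcal/mol: too close to call.

Taken in a conductor-like polarizable continuum model of toluene, the reaction energy is -49.7 kcal/mol in the trifluoromethyl member's case and -50.9 kcal/mol in the cyanomethyl member's: a difference of 1.2 kcal/mol, and the cyanomethyl member lies lower.

The cyanomethyl member's reaction energy less the trifluoromethyl member's equals the energy of an exchange on paper, in which the cyanomethyl member's reaction runs forwards and the trifluoromethyl member's backwards.

The trifluoromethyl member's reaction energy shifts by -1.4 kcal/mol between the gas phase and the conductor-like model of toluene; the cyanomethyl member's shifts by -1.6 kcal/mol; that takes the difference from -1.0 kcal/mol to -1.2 kcal/mol: a change of 0.2 kcal/mol.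

Within the class (570 counted pairs from 412 reactions), the median shift of a reaction energy is 1.5 kcal/mol in size, the median change of a difference 0.2 kcal/mol; eight in ten differences change by 0.5 kcal/mol or less; ranking is possible in the gas phase for 314 pairs: in the conductor-like model of toluene the ranking comes out the same in 302, opposite in none, too close to call in 12; this pair was itself counted.

On a further pair from this class, take the difference in the conductor-like model of toluene to be its value in the gas phase: within 0.5 kcal/mol of that value eight times out of ten; in 302 of the 314 ranked pairs the lower member stays the same; one reaction energy alone shifts by 1.5 kcal/mol in the median, at least double the 0.2 kcal/mol of a difference; the counts compare one setting with the other and give no verdict on the continuum model.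

Held against that rule, this pair's difference changes by 0.2 kcal/mol, within the rule's 0.5 kcal/mol; in the gas phase no lower member can be named, while in the conductor-like model of toluene the cyanomethyl member lies lower.

How often such an estimate holds was counted on some computed cases of the class; for further cases it may hold less often.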